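`C=C/[CH:2]=[N+:6](/C)[O-:1].FC[C:4]#[CH:5]>>C=C[C@@H:2]1[N:6](C)[O:1][CH:5]=[C:4]1CF`

`C=C/[CH:2]=[N+:6](/C)[O-:1].c1coc(C[C:4]#[CH:5])n1>>C=C[C@@H:2]1[N:6](C)[O:1][CH:5]=[C:4]1Cc1ncco1`

As drawn, from left to right, either reaction is a 1,3-dipolar cycloaddition of a nitrone to an alkyne.

The fluoro member and the oxazol-2-yl member differ at one place: the methylene carbon of the alkyne carries a fluorine atom in the fluoro member and an oxazole ring in the oxazol-2-yl member, joined there through the ring carbon between its oxygen and nitrogen. The nitrone is the same molecule in both. Its carbon C2 is double-bonded to N6, which bears a methyl group and the oxygen O1. N6 carries the positive charge and O1 the negative one, and a vinyl group sits on C2. The alkyne is terminal: C5 bears a hydrogen, and C4 bears the methylene carbon. In both members two bonds form, C2-C4 and O1-C5. C2-N6 drops to a single bond, and C4-C5 goes from a triple to a double bond. The changed group stands on no reacting atom: its methylene carbon is next to C4, an atom that gains a bond. Each product is a neutral five-membered ring of C2, N6, O1, C5 and C4, with a double bond between C4 and C5. C2 keeps the vinyl group and is now a stereocentre, and N6 keeps its methyl group.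

All barriers here are electronic energies in the gas phase; no structure is optimised anew for either level: the geometries are those of B3LYP-D3(BJ)/def2-SVP; the two barriers have one kind of zero: the separated molecules; two barriers that lie 1.0 kcal/mol or less apart count as too close to call. At B3LYP-D3(BJ)/def2-SVP the calculation gives 6.9 kcal/mol for the fluoro member and 7.7 kcal/mol for the oxazol-2-yl member: the two lie 0.8 kcal/mol apart, too close to call. At ωB97M-V/def2-TZVP the barrier is 11.1 kcal/mol for the fluoro member and 12.3 kcal/mol for the oxazol-2-yl member; between the two lies a gap of 1.2 kcal/mol, the fluoro member being the lower. The change from B3LYP-D3(BJ)/def2-SVP to ωB97M-V/def2-TZVP moves the fluoro member's barrier by +4.2 kcal/mol and the oxazol-2-yl member's by +4.6 kcal/mol; the gap between the two, counted as the oxazol-2-yl member's barrier less the fluoro member's, changes from +0.8 kcal/mol to +1.2 kcal/mol, by 0.4 kcal/mol. Across 258 counted pairs of 264 reactions in this class, the same change of level moves a barrier by 4.9 kcal/mol in the median and a pair's gap by 0.5 kcal/mol, sizes without sign; eight of ten gaps move by 1.0 kcal/mol or less; 180 of the pairs have a gap that is called at B3LYP-D3(BJ)/def2-SVP: at ωB97M-V/def2-TZVP the order is kept in 148 of these, turned round in 1 and too close to call in 31; this pair is among those counted. With a further pair of the class in view, the estimate of the gap at ωB97M-V/def2-TZVP is the gap at B3LYP-D3(BJ)/def2-SVP, to within 1.0 kcal/mol in eight cases of ten; a barrier by itself moves by 4.9 kcal/mol in the median, at least twice as far as a gap (0.5 kcal/mol); these numbers leave aside how near either level comes to the truth. For this pair the gap's move is 0.4 kcal/mol: within the 1.0 kcal/mol of eight in ten; at B3LYP-D3(BJ)/def2-SVP the two are too close to call; at ωB97M-V/def2-TZVP the fluoro member has the lower barrier.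

How often such an estimate holds was counted on some computed cases of the class; for further cases it may hold less often.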